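Both paths start from the same two molecules, `C1CC1[N+:4](=[CH2:5])[O-:8]` and `FC(F)[C:3]#[CH:7]`. In the one, the methylene carbon C5 is double-bonded to N4, and N4 also carries the cyclopropyl ring and O8, with a formal plus charge on N4 and a formal minus charge on O8. In the other, C3 and C7 are joined by a triple bond; C3 bears the difluoromethyl group and C7 bears a hydrogen. Whichever way the two meet, the chain of C5, N4 and O8 adds across that triple bond, two new bonds form, and a five-membered ring closes. C5-N4 drops to a single bond, C3 and C7 stay joined by a double bond inside the ring, and the cyclopropyl ring stays on N4.

The fork lies in which end of the triple bond goes to which end of the chain. One path is drawn as `C1CC1[N+:4](=[CH2:5])[O-:8].FC(F)[C:3]#[CH:7]>>FC(F)[C:3]1=[CH:7][CH2:5][N:4](C2CC2)[O:8]1`. Its new bonds are C5-C7 and O8-C3: the carbon with the difluoromethyl group ends up on the ring oxygen, and this is the substituted carbon at oxygen path. The other path is drawn as `C1CC1[N+:4](=[CH2:5])[O-:8].FC(F)[C:3]#[CH:7]>>FC(F)[C:3]1=[CH:7][O:8][N:4](C2CC2)[CH2:5]1`. Its new bonds are C5-C3 and O8-C7: the carbon with the difluoromethyl group ends up on C5, and this is the substituted carbon at carbon path.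

Three things are open. How long are the new bonds at each transition state? How high is each barrier? And can the calculation tell the two paths apart?

Take the substituted carbon at oxygen path. At its transition state the reacting atoms form a ring of five atoms, and the optimised structure has C5-C7 at 2.14 Å and O8-C3 at 2.15 Å at the transition state of the substituted carbon at oxygen path. How far have these bonds come? Bond orders are Wiberg bond orders in the IAO basis, at B3LYP-D3(BJ)/def2-SVP. In these terms, on average the two forming bonds stand at 32% of their change in bond order at the transition state of the substituted carbon at oxygen path.

Now the substituted carbon at carbon path. Here too the reacting atoms form a ring of five atoms at the transition state, and the calculation finds C5-C3 at 2.20 Å and O8-C7 at 2.08 Å at the transition state of the substituted carbon at carbon path. For this path, on average the two forming bonds stand at 31% of their change in bond order.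

With both transition states in view, the energies can come in. The setting, unless another is named: electronic energy, ωB97M-V/def2-TZVP//B3LYP-D3(BJ)/def2-SVP, the gas phase; a barrier is measured from the separated molecules. Each path has its barrier, and the two stand side by side: the barrier in electronic energy above the separated molecules at ωB97M-V/def2-TZVP//B3LYP-D3(BJ)/def2-SVP in the gas phase on the substituted carbon at carbon path, 9.7 kcal/mol, and that on the substituted carbon at oxygen path, 9.0 kcal/mol, are about the same.

Can the calculation separate them? As a gap, the barrier in electronic energy above the separated molecules at ωB97M-V/def2-TZVP//B3LYP-D3(BJ)/def2-SVP in the gas phase of the substituted carbon at oxygen path and that of the substituted carbon at carbon path lie 0.7 kcal/mol apart, which counts as about the same. The verdict of the calculation is plain: the substituted carbon at oxygen path and the substituted carbon at carbon path lie too close to name a winner.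

The two products are different rings, and each has its own reaction energy. Set side by side, the reaction energy in electronic energy between the separate, relaxed molecules of the two sides at ωB97M-V/def2-TZVP//B3LYP-D3(BJ)/def2-SVP in the gas phase on the substituted carbon at carbon path, -57.1 kcal/mol, is lower than that on the substituted carbon at oxygen path, -54.9 kcal/mol.

Where do the two transition states differ? Begin with the overall progress of the new bonds: the mean share of their change in bond order that the two forming bonds have made at the transition state of the substituted carbon at carbon path, 31%, and that at the transition state of the substituted carbon at oxygen path, 32%, are about the same.

Where on the path does each transition state stand? The transition state is early in both paths.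

How evenly do the two forming bonds in each path share the change? The synchronicity at the transition state of the substituted carbon at carbon path, 0.96, is larger than that at the transition state of the substituted carbon at oxygen path, 0.84. Bond by bond, at the transition state of the substituted carbon at carbon path, C5-C3 and O8-C7 are about equally far along.

One pair of barriers remains to be placed beside the two already given. For the same two paths, the barrier in electronic energy above the separated molecules at B3LYP-D3(BJ)/def2-SVP in the gas phase on the substituted carbon at carbon path, 5.1 kcal/mol, is higher than that on the substituted carbon at oxygen path, 3.3 kcal/mol.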